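`F[B:1](F)[CH2:5]/[CH:4]=[CH:6]/c1ccncc1`

Notes to self on this boron step. B1 carries two fluorines and is bonded to C5, a methylene end. C5 is joined to C4, C4 is double-bonded to C6, and C6 carries a pyridine ring, attached through the ring carbon opposite the nitrogen. C4 and C6 each hold one hydrogen. So the chain C5, C4, C6 has boron at one end and the ring at the other.

The labelled reaction is `F[B:1](F)[CH2:5]/[CH:4]=[CH:6]/c1ccncc1>>F[B:1](F)[C@@H:6](c1ccncc1)[CH:4]=[CH2:5]`.

Reading across the arrow: B1-C6 forms and B1-C5 breaks. C5-C4 rises to a double bond and C4-C6 drops to a single bond. The two fluorines stay on B1 and the pyridine ring stays on C6. In the product, C6 bears boron, the ring, one hydrogen and a vinyl group made of C4 and C5.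

As drawn, from left to right, this step is a 1,3-borotropic shift of an allylboron compound.

Open questions: how high is the saddle point of this step, what separates the two ends in energy, and how far do those two numbers differ from level to level? For each level I want the barrier, the reaction energy and the shift against the geometry's own level.

The saddle point and the minima on both sides were optimised at B3LYP-D3(BJ)/def2-SVP. Every other level in these notes is a single point on those geometries.

The level is B3LYP-D3(BJ)/def2-SVP in the gas phase, the energies are given in electronic energy and a barrier is counted from the reactant at its lowest located minimum, unless something else is named.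

The step has a barrier that comes to 32.8 kcal/mol above the reactant at its lowest located minimum, in electronic energy at B3LYP-D3(BJ)/def2-SVP in the gas phase. It comes with a reaction energy that comes to 6.6 kcal/mol between the reactant and the product, each at its lowest located minimum, in electronic energy at B3LYP-D3(BJ)/def2-SVP in the gas phase.

What are the two numbers with another basis set? On those geometries the step has a barrier that comes to 35.7 kcal/mol above the reactant at its lowest located minimum, in electronic energy at B3LYP-D3(BJ)/def2-TZVP//B3LYP-D3(BJ)/def2-SVP in the gas phase. It comes with a reaction energy that comes to 6.8 kcal/mol between the reactant and the product, each at its lowest located minimum, in electronic energy at B3LYP-D3(BJ)/def2-TZVP//B3LYP-D3(BJ)/def2-SVP in the gas phase. With B3LYP-D3(BJ)/def2-SVP as the reference, B3LYP-D3(BJ)/def2-TZVP//B3LYP-D3(BJ)/def2-SVP gives a barrier, counted from the reactant at its lowest located minimum, that is 2.9 kcal/mol higher, in electronic energy in the gas phase.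

Now a different functional, taken with two basis sets. On those geometries, the first of the two has a barrier that comes to 29.0 kcal/mol above the reactant at its lowest located minimum, in electronic energy at M06-2X/6-31G(d)//B3LYP-D3(BJ)/def2-SVP in the gas phase. Beside it stands a reaction energy that comes to 5.9 kcal/mol between the reactant and the product, each at its lowest located minimum, in electronic energy at M06-2X/6-31G(d)//B3LYP-D3(BJ)/def2-SVP in the gas phase. With B3LYP-D3(BJ)/def2-SVP as the reference, M06-2X/6-31G(d)//B3LYP-D3(BJ)/def2-SVP gives a barrier, counted from the reactant at its lowest located minimum, that is 3.8 kcal/mol lower, in electronic energy in the gas phase.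

The second of the two has a barrier that comes to 29.4 kcal/mol above the reactant at its lowest located minimum, in electronic energy at M06-2X/6-311+G(d,p)//B3LYP-D3(BJ)/def2-SVP in the gas phase. Beside it stands a reaction energy that comes to 5.4 kcal/mol between the reactant and the product, each at its lowest located minimum, in electronic energy at M06-2X/6-311+G(d,p)//B3LYP-D3(BJ)/def2-SVP in the gas phase. With B3LYP-D3(BJ)/def2-SVP as the reference, M06-2X/6-311+G(d,p)//B3LYP-D3(BJ)/def2-SVP gives a barrier, counted from the reactant at its lowest located minimum, that is 3.4 kcal/mol lower, in electronic energy in the gas phase.

One functional remains, with one basis set. On those geometries the step has a barrier that comes to 32.2 kcal/mol above the reactant at its lowest located minimum, in electronic energy at ωB97X-D/6-311+G(d,p)//B3LYP-D3(BJ)/def2-SVP in the gas phase. Beside it stands a reaction energy that comes to 5.5 kcal/mol between the reactant and the product, each at its lowest located minimum, in electronic energy at ωB97X-D/6-311+G(d,p)//B3LYP-D3(BJ)/def2-SVP in the gas phase. With B3LYP-D3(BJ)/def2-SVP as the reference, ωB97X-D/6-311+G(d,p)//B3LYP-D3(BJ)/def2-SVP moves the barrier, counted from the reactant at its lowest located minimum, by no more than 0.6 kcal/mol, in electronic energy in the gas phase: the two values count as about the same.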